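The reactant is a cyclopentadiene ring that carries a meta-chlorophenyl group and one hydrogen on its saturated carbon; in the product that hydrogen sits on the neighbouring ring carbon, and the aryl-bearing carbon has become part of the diene. The whole change is `Clc1cccc([C@H:1]2[CH:2]=[CH:7][CH:4]=[CH:5]2)c1>>Clc1cccc([C:1]2=[CH:2][CH:7]=[CH:4][CH2:5]2)c1`. As drawn, H1-C1 breaks and H1-C5 forms, and the two double bonds of the five-membered ring change their places.

The Wiberg bond orders (IAO basis, at B3LYP-D3(BJ)/def2-SVP) of the bonds that change, each at the reactant end of the path, at the transition state and at the product end: H1-C5 0.01, 0.40, 0.92; H1-C1 0.90, 0.46, 0.00; C1-C2 1.01, 1.29, 1.69; C7-C4 1.11, 1.41, 1.79; C2-C7 1.82, 1.50, 1.15; C4-C5 1.82, 1.41, 1.04.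

H1-C1 and H1-C5 share the migrating hydrogen, and C1 and C5 are direct neighbours in the five-membered ring. Over the bonds that form or break (H1-C5 and H1-C1), and not over those that only change their order, the synchronicity at the transition state comes to 0.94; at 1 all of them would have gone through the same share of their change in bond order.

The IAO charges on the named atoms, at B3LYP-D3(BJ)/def2-SVP, in e, again at the reactant end of the path, the transition state and the product end: H1 0.15, 0.26, 0.15; C1 -0.11, -0.06, 0.00; C2 -0.15, -0.20, -0.15; C7 -0.15, -0.16, -0.15; C4 -0.15, -0.19, -0.14; C5 -0.15, -0.19, -0.25.

H1 is the only hydrogen on the aryl-bearing carbon C1 in the reactant; in the product it is one of the two hydrogens of the ring methylene at C5. For this atom the calculation finds that at the transition state H1 is more positive than at the reactant end of the path, by 0.11 e, and than at the product end, by 0.11 e. Taken together, the named atoms bear more charge, whatever its sign, at the transition state than at either end of the path.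

The passage of H1 from the arylated ring carbon to the adjacent one is a single computed step of one molecule, with the chlorophenyl group attached to C1 on both sides of the arrow. For this step the calculation gives a 24.3 kcal/mol barrier in electronic energy above the reactant at its lowest located minimum at ωB97M-V/def2-TZVP//B3LYP-D3(BJ)/def2-SVP in the gas phase.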